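`C[N+:8](=[CH2:5])[N-:4]C(=O)C(F)(F)F.CO[CH:1]=[CH2:3]>>CO[C@H:1]1[CH2:5][N:8](C)[N:4](C(=O)C(F)(F)F)[CH2:3]1`

`C[N+:8](=[CH2:5])[N-:4]C(=O)C(F)(F)F.C[CH:1]=[CH2:3]>>C[N:8]1[CH2:5][C@@H:1](C)[CH2:3][N:4]1C(=O)C(F)(F)F`

As drawn, from left to right, either reaction is a 1,3-dipolar cycloaddition of an azomethine imine to an alkene.

One change separates the two structures: the methoxy member has a methoxy group on C1 of the alkene, and the methyl member has a methyl group on that atom. So the alkene is methyl vinyl ether in the methoxy member, with oxygen bonded to C1, and propene in the methyl member, with carbon bonded to C1. The other molecule is the same azomethine imine in both. Its three-atom chain runs C5-N8-N4: C5 is a methylene end doubly bonded to N8, N8 carries a methyl group and the formal positive charge, and N4 carries the formal negative charge and a trifluoroacetyl group. C3, the alkene's other carbon, is an unsubstituted methylene end. In both reactions, C5-C1 forms and N4-C3 forms, while C5-N8 drops to a single bond and C1-C3 drops to a single bond. The changed group sits directly on C1, an atom that takes on a new bond, and stays there in the product. Each product is a saturated five-membered ring of three carbons and two adjacent nitrogens. Its ring path is C1, C5, N8, N4, C3 and back to C1, and C1 is now a stereocentre.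

Both members' barriers are counted from the separated molecules; the barriers are given in electronic energy, all of them at B3LYP-D3(BJ)/def2-SVP; both media use one set of geometries, optimised in the gas phase; no lower barrier is named where the two lie within 1.0 kcal/mol.

For the methoxy member the barrier in the gas phase is 11.2 kcal/mol, for the methyl member it is 6.6 kcal/mol; the methyl member's is the lower by 4.6 kcal/mol.

In a conductor-like polarizable continuum model of acetonitrile, the methoxy member has a barrier of 14.7 kcal/mol and the methyl member one of 9.2 kcal/mol: the two lie 5.5 kcal/mol apart, and the methyl member has the lower barrier.

Going from the gas phase to the conductor-like model of acetonitrile, the barrier of the methoxy member moves by +3.5 kcal/mol, that of the methyl member by +2.6 kcal/mol; taken as the methyl member's barrier less the methoxy member's, the gap is -4.6 kcal/mol in the gas phase and -5.5 kcal/mol in the conductor-like model of acetonitrile, a move of 0.9 kcal/mol.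

Among 105 counted pairs that 134 reactions of the class form, barriers move by 4.1 kcal/mol in the median, gaps by 0.8 kcal/mol, each taken without its sign; in eight of ten pairs the gap moves by 1.4 kcal/mol at most; of the 79 pairs whose gap is called in the gas phase, the order in the conductor-like model of acetonitrile is the same in 64, the reverse in none and too close to call in 15; the class's count takes in this pair too.

Turning to a further pair of the class, the estimate of the gap in the conductor-like model of acetonitrile is the gap in the gas phase, to within 1.4 kcal/mol in eight cases of ten; the barriers themselves move at least twice as far: 4.1 kcal/mol in the median against 0.8 kcal/mol; how true the continuum model is lies outside these numbers.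

Worked on this pair: a move of 0.9 kcal/mol, within the allowance of 1.4 kcal/mol; the order of the two holds, with the methyl member the lower in the gas phase as in the conductor-like model of acetonitrile.

How often such an estimate holds was counted on some computed cases of the class; for further cases it may hold less often.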